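What is "the barrier" of the step `O=C(C(F)(F)F)[N:7]1[CH:1]=[CH:9][CH2:2]1>>O=C(C(F)(F)F)/[N:7]=[CH:1]/[CH:9]=[CH2:2]`, and which numbers can stand for one and the same saddle point?

N7-C2 breaks. N7-C1 rises to a double bond, C9-C2 rises to a double bond, and C1-C9 drops to a single bond. The reactant holds a four-membered ring, and the ring nitrogen carries an acyl group that ends in a trifluoromethyl group. In the product that ring is gone: N7, C1, C9 and C2 stand in an open chain, with C2 as its methylene end, and N7 still bears the acyl group. As drawn, from left to right, this step is a ring opening of N-acyl-2-azetines to N-acyl-1-azadienes.

Three questions are open. How high is the saddle point? From which minimum is its height counted? How far does the number move when the energy is taken at other levels on the same structures?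

Barriers are counted from the reactant at its lowest located minimum; unless something else is named they are given in electronic energy, in the gas phase, at ωB97M-V/def2-TZVP//B3LYP-D3(BJ)/def2-SVP. For this step the calculation finds a 37.6 kcal/mol barrier in electronic energy above the reactant at its lowest located minimum at ωB97M-V/def2-TZVP//B3LYP-D3(BJ)/def2-SVP in the gas phase.

Now the starting point. One molecule goes in, and one comes out. The minimum at the reactant end of the path is a starting point of its own, and counted from it the step has a 37.6 kcal/mol barrier in electronic energy above the minimum at the reactant end of the path at ωB97M-V/def2-TZVP//B3LYP-D3(BJ)/def2-SVP in the gas phase.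

Next comes the level of theory, with the structures kept as they are. The barrier in electronic energy above the reactant at its lowest located minimum in the gas phase, always with the saddle point and the minima on both sides as optimised at B3LYP-D3(BJ)/def2-SVP, comes to 36.0 kcal/mol at B3LYP-D3(BJ)/def2-SVP, 40.1 kcal/mol at M06-2X/6-31G(d), 38.0 kcal/mol at PBE0-D3(BJ)/def2-TZVP, 38.9 kcal/mol at ωB97X-D/6-311+G(d,p) and 37.6 kcal/mol at ωB97M-V/def2-TZVP. Against the level of the geometry itself, going from B3LYP-D3(BJ)/def2-SVP to M06-2X/6-31G(d)//B3LYP-D3(BJ)/def2-SVP, in electronic energy in the gas phase, raises the barrier, counted from the reactant at its lowest located minimum, by 4.1 kcal/mol. With that same reference, going from B3LYP-D3(BJ)/def2-SVP to PBE0-D3(BJ)/def2-TZVP//B3LYP-D3(BJ)/def2-SVP, in electronic energy in the gas phase, raises the barrier, counted from the reactant at its lowest located minimum, by 2.0 kcal/mol. On the same reference once again, going from B3LYP-D3(BJ)/def2-SVP to ωB97X-D/6-311+G(d,p)//B3LYP-D3(BJ)/def2-SVP, in electronic energy in the gas phase, raises the barrier, counted from the reactant at its lowest located minimum, by 2.9 kcal/mol.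

Where does the step lead? It ends at the open chain with its two double bonds between carbon and nitrogen and between carbon and carbon.

The step has a -8.7 kcal/mol reaction energy in electronic energy between the minima at the two ends of the path at B3LYP-D3(BJ)/def2-SVP in the gas phase. The step also has a -8.4 kcal/mol reaction energy in electronic energy between the minima at the two ends of the path at ωB97M-V/def2-TZVP//B3LYP-D3(BJ)/def2-SVP in the gas phase.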